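The forecaster saw only the structures, the bonds that change, the level and the medium; it saw no number of the calculation. The step as drawn, for my own reference: `C[NH:4][CH2:8]C.N[N:3](N)[CH:1]=O>>C[CH2:8][N:3](N)N.C[NH:4][CH:1]=O`. Partner A is `C[CH2:8][NH:4]C`, which bears N4 and C8, and partner B is `N[N:3](N)[CH:1]=O`, which bears C1 and N3. Reading the drawing: N4 carries a methyl group, the ethyl carbon C8 and one hydrogen, and N3 carries two amino groups and the formyl carbon C1. C8-N4 breaks and N3-C1 breaks, while C8-N3 forms and N4-C1 forms. The ethyl group thus moves from N4 to N3, and the formyl group moves from N3 to N4. The reacting atoms C8, N4, C1 and N3 form a ring of four atoms at the transition state.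

The forecaster reasoned that the two carbons should behave differently. It reasoned that the carbonyl carbon C1 could accept N4 while still holding N3. The carbonyl oxygen would take up the extra electron density, and N3-C1 would need only a moderate stretch. C8 was thought to have no such acceptor orbital, and the forecaster argued that its front-side transfer would be the costly part. It expected C8-N4 to be well stretched at the transition state. The forecaster concluded that shuttling this one saturated carbon would set the barrier. The forecaster inferred that the transition state would stand near the middle of the path, with the forming bonds made in proportion to the stretch of the breaking ones.

Now the calculation. Unless something else is named, an energy here is an electronic energy at ωB97M-V/def2-TZVP on geometries from B3LYP-D3(BJ)/def2-SVP in the gas phase, and a barrier is counted from the separated molecules. Between the two ends of the step it gives a reaction energy of -2.8 kcal/mol in electronic energy between the separate, relaxed molecules of the two sides at ωB97M-V/def2-TZVP//B3LYP-D3(BJ)/def2-SVP in the gas phase. On to the climb itself: keeping the structures of the saddle point and of the minima on both sides as B3LYP-D3(BJ)/def2-SVP gave them, the barrier in electronic energy above the separated molecules in the gas phase is 70.4 kcal/mol at B3LYP-D3(BJ)/def2-SVP, 76.7 kcal/mol at M06-2X/def2-TZVP and 76.1 kcal/mol at ωB97M-V/def2-TZVP. The blind forecast of 56.0 kcal/mol for the barrier in electronic energy above the separated molecules at ωB97M-V/def2-TZVP//B3LYP-D3(BJ)/def2-SVP in the gas phase came out 20.1 kcal/mol too low. How is the climb shared out between the partners? The 78.1 kcal/mol of electronic energy to distort partner A, the 53.9 kcal/mol of electronic energy to distort partner B and the electronic interaction energy of -61.6 kcal/mol between them add up to the barrier of 70.4 kcal/mol in electronic energy above the separated molecules at B3LYP-D3(BJ)/def2-SVP in the gas phase. Side by side, the electronic distortion energy of partner B at B3LYP-D3(BJ)/def2-SVP in the gas phase, 53.9 kcal/mol, is smaller than that of partner A, 78.1 kcal/mol.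

Geometry next, bond by bond. For the bond leaving C8, the optimised structures have a C8-N4 distance of 1.46 Å at the reactant end of the path and a C8-N4 distance of 2.22 Å at the transition state. The forecast of 2.02 Å for C8-N4 came out 0.20 Å too short. The breaking bond at the formyl carbon shows an N3-C1 distance of 1.37 Å at the reactant end of the path and an N3-C1 distance of 1.56 Å at the transition state. The forecast of 1.72 Å for N3-C1 came out 0.16 Å too long. The new bond at C8 stands at a C8-N3 distance of 2.19 Å, with a C8-N3 distance of 1.47 Å at the product end of the path. The new bond at C1 stands at an N4-C1 distance of 1.50 Å at the transition state, with an N4-C1 distance of 1.36 Å at the product end of the path.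

Then the electrons. The charges are IAO charges and the bond orders are of Wiberg's kind, in the IAO basis, at B3LYP-D3(BJ)/def2-SVP. Across the pair of partners, partner A has given up 0.30 e of charge at the transition state, and partner B has taken up 0.30 e of charge at the transition state. Atom by atom on partner A, the reactant side has N4 with a charge of -0.37 e at the reactant end of the path, and the saddle point has N4 with a charge of -0.30 e at the transition state.

How far has each bond come at the saddle point? In the forming pair, the bond order of N4-C1 at the transition state, 0.86, is larger than that of C8-N3, 0.36. In the breaking pair, the bond order of C8-N4 at the transition state, 0.38, is smaller than that of N3-C1, 0.77. Counted against the whole change, C8-N3 has covered 37% of the way to its product bond order at the transition state, and N4-C1 has covered 69% of the way to its product bond order. On the breaking side, C8-N4 has covered 63% of the way to its product bond order, and N3-C1 has covered 38% of the way to its product bond order. On average the four forming and breaking bonds stand at 51% of their change in bond order. The blind forecast that the transition state would be central holds: the saddle point is central.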